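`C[C:1](CC#N)=[CH2:3].N#Cc1cccc([C:8](=[O:9])[O:7][OH:4])c1`

I begin at the alkene. C1 carries a methyl group and a cyanomethyl group. C3 is a bare methylene end. Now the other molecule. C8 is its carbonyl carbon, double-bonded to O9 and single-bonded to O7. O7 is joined to O4, and O4 holds H4. A cyano group sits meta to C8 on the ring.

I write the whole step down: `C[C:1](CC#N)=[CH2:3].N#Cc1cccc([C:8](=[O:9])[O:7][OH:4])c1>>C[C@:1]1(CC#N)[CH2:3][O:4]1.N#Cc1cccc([C:8]([OH:9])=[O:7])c1`.

As drawn, from left to right, this step is an epoxidation of an alkene by a peracid (the Prilezhaev reaction).

I read the changes off the drawing. C1-O4 forms. C3-O4 forms. O4-O7 breaks. O4-H4 breaks. H4-O9 forms. C3-C1 drops to a single bond. C8-O9 drops to a single bond. O7-C8 rises to a double bond.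

How hard should this be? The forecaster reasoned that the two carbon groups on C1 would raise the electron density of the double bond. It thought the cyano group one carbon away would take part of that gain back. The forecaster judged the alkene to be of ordinary nucleophilicity. It also expected the ring cyano group to make the oxygen-oxygen bond more electrophilic, and it reasoned that this would lower the barrier.

And the far end of the step? The forecaster reasoned that two strong carbon-oxygen sigma bonds would replace a weak oxygen-oxygen bond and a carbon-carbon pi bond. It expected the three-membered ring to give back only part of that gain.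

Now I need energies.

Barriers are counted from the separated molecules; unless something else is named they are given in electronic energy, in the gas phase, at ωB97M-V/def2-TZVP//B3LYP-D3(BJ)/def2-SVP.

The calculation gives a barrier of 21.3 kcal/mol in electronic energy above the separated molecules at ωB97M-V/def2-TZVP//B3LYP-D3(BJ)/def2-SVP in the gas phase.

The blind forecast of 18.0 kcal/mol for the barrier in electronic energy above the separated molecules at ωB97M-V/def2-TZVP//B3LYP-D3(BJ)/def2-SVP in the gas phase was 3.3 kcal/mol too low.

I keep the geometries and change the level.

With the saddle point and the minima on both sides kept as optimised at B3LYP-D3(BJ)/def2-SVP, the barrier in electronic energy above the separated molecules in the gas phase comes to 10.4 kcal/mol at B3LYP-D3(BJ)/def2-SVP, 13.1 kcal/mol at B3LYP/6-31G(d), 8.6 kcal/mol at B3LYP-D3(BJ)/6-31G(d), 23.1 kcal/mol at M06-2X/6-31G(d) and 21.3 kcal/mol at ωB97M-V/def2-TZVP.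

I take each shift in turn, counted against the level of the geometries.

Going from B3LYP-D3(BJ)/def2-SVP to B3LYP/6-31G(d)//B3LYP-D3(BJ)/def2-SVP, in electronic energy in the gas phase, raises the barrier, counted from the separated molecules, by 2.7 kcal/mol.

Next, going from B3LYP-D3(BJ)/def2-SVP to B3LYP-D3(BJ)/6-31G(d)//B3LYP-D3(BJ)/def2-SVP, in electronic energy in the gas phase, lowers the barrier, counted from the separated molecules, by 1.8 kcal/mol.

And for the third, going from B3LYP-D3(BJ)/def2-SVP to M06-2X/6-31G(d)//B3LYP-D3(BJ)/def2-SVP, in electronic energy in the gas phase, raises the barrier, counted from the separated molecules, by 12.7 kcal/mol.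

That settles the climb. I move on to where the step leads.

The step has a reaction energy of -58.7 kcal/mol in electronic energy between the minima at the two ends of the path at B3LYP-D3(BJ)/def2-SVP in the gas phase.

I also find a reaction energy of -58.2 kcal/mol in electronic energy between the minima at the two ends of the path at ωB97M-V/def2-TZVP//B3LYP-D3(BJ)/def2-SVP in the gas phase.

The calculation adds a reaction energy of -52.5 kcal/mol in electronic energy between the separate, relaxed molecules of the two sides at ωB97M-V/def2-TZVP//B3LYP-D3(BJ)/def2-SVP in the gas phase.

The blind forecast of -54.0 kcal/mol for the reaction energy in electronic energy between the separate, relaxed molecules of the two sides at ωB97M-V/def2-TZVP//B3LYP-D3(BJ)/def2-SVP in the gas phase was 1.5 kcal/mol too low, which counts as a hit.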